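`[OH+]=C([CH:3]=[CH2:9])/[C:6](F)=[CH:5]/Cl`

Notes to self on one step. Look at the reacting atoms before anything else. C5 carries chlorine and one hydrogen and is double-bonded to C6, which carries fluorine. C9 is a methylene end, double-bonded to C3. C3 and C6 are both bonded to the same carbon, and that carbon carries the protonated carbonyl oxygen, where the formal positive charge stands. The reaction as drawn: `[OH+]=C([CH:3]=[CH2:9])/[C:6](F)=[CH:5]/Cl>>OC1=[C:6](F)[C@@H:5](Cl)[CH2:9][CH+:3]1`.

The new bond is C9-C5. C9-C3 drops to a single bond, C6-C5 drops to a single bond, and the bond between the carbonyl carbon and C6 rises to a double bond. The product as drawn has a five-membered ring with a hydroxyl group on the former carbonyl carbon, and its formal positive charge stands on C3. As drawn, from left to right, this step is a Nazarov cyclisation.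

What I want to pin down here is the word barrier. How high does the saddle point of this step stand, and in which kind of energy? Where does the count start? And where does the step end up?

Barriers are counted from the reactant at its lowest located minimum; unless something else is named they are given in electronic energy, in the gas phase, at ωB97M-V/def2-TZVP//B3LYP-D3(BJ)/def2-SVP. On that footing the calculation gives a barrier of 21.5 kcal/mol in electronic energy above the reactant at its lowest located minimum at ωB97M-V/def2-TZVP//B3LYP-D3(BJ)/def2-SVP in the gas phase.

Zero-point energy is the vibrational energy a molecule keeps even in its ground state. With that term included, the step has a barrier of 20.9 kcal/mol in electronic energy with zero-point energy above the reactant at its lowest located minimum at ωB97M-V/def2-TZVP//B3LYP-D3(BJ)/def2-SVP in the gas phase. Going from electronic energy to electronic energy with zero-point energy at B3LYP-D3(BJ)/def2-SVP in the gas phase moves the barrier, counted from the reactant at its lowest located minimum, by 0.6 kcal/mol, which counts as about the same.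

Next comes enthalpy, with a barrier of 20.3 kcal/mol in enthalpy above the reactant at its lowest located minimum at ωB97M-V/def2-TZVP//B3LYP-D3(BJ)/def2-SVP in the gas phase. Going from electronic energy to enthalpy at B3LYP-D3(BJ)/def2-SVP in the gas phase lowers the barrier, counted from the reactant at its lowest located minimum, by 1.2 kcal/mol.

Free energy is the next kind, and here the step shows a barrier of 22.0 kcal/mol in free energy (harmonic, 1 atm) above the reactant at its lowest located minimum at ωB97M-V/def2-TZVP//B3LYP-D3(BJ)/def2-SVP in the gas phase. Going from electronic energy to free energy (harmonic, 1 atm) at B3LYP-D3(BJ)/def2-SVP in the gas phase moves the barrier, counted from the reactant at its lowest located minimum, by 0.5 kcal/mol, which counts as about the same. Low modes are the next thing to vary, and their treatment after Grimme brings a barrier of 21.8 kcal/mol in free energy (low modes after Grimme, 1 atm) above the reactant at its lowest located minimum at ωB97M-V/def2-TZVP//B3LYP-D3(BJ)/def2-SVP in the gas phase. Then the standard state: the harmonic treatment has a barrier of 22.0 kcal/mol in free energy (harmonic, 1 M) above the reactant at its lowest located minimum at ωB97M-V/def2-TZVP//B3LYP-D3(BJ)/def2-SVP in the gas phase. The Grimme treatment has a barrier of 21.8 kcal/mol in free energy (low modes after Grimme, 1 M) above the reactant at its lowest located minimum at ωB97M-V/def2-TZVP//B3LYP-D3(BJ)/def2-SVP in the gas phase.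

Now the starting point of the count. So far every barrier has had the same zero, the one named above. The reactant end of the path has a minimum of its own, and that gives a second starting point. Counted from there, the step has a barrier of 16.3 kcal/mol in electronic energy above the minimum at the reactant end of the path at ωB97M-V/def2-TZVP//B3LYP-D3(BJ)/def2-SVP in the gas phase.

Last, where the step leads. The step has a -3.8 kcal/mol reaction energy in electronic energy between the minima at the two ends of the path at B3LYP-D3(BJ)/def2-SVP in the gas phase. The calculation also shows a -7.7 kcal/mol reaction energy in electronic energy between the minima at the two ends of the path at ωB97M-V/def2-TZVP//B3LYP-D3(BJ)/def2-SVP in the gas phase.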